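How high is the barrier in `c1cccc(-c2cc(-c3cc(ccc3)OC)nc3c2[n:7]ccc3)c1.C[CH2:5][Br:6]>>c12c(c(cc(n1)-c1cccc(c1)OC)-c1ccccc1)[n+:7](ccc2)[CH2:5]C.[Br-:6]`, and how long are the two changing bonds at its transition state?

Seeing only these structures, the forecaster reasoned that the lone pair on N7 would attack C5 from the back and would push out bromide in one substitution. The step is an SN2 attack on an alkyl halide by the ring nitrogen of a pyridine-type heteroarene. Let us read the drawing slowly. The substrate has two fused six-membered rings with two ring nitrogens, and it carries a phenyl group and a methoxyphenyl group. The bromoethane has a methyl group on C5, and Br6 is bonded to C5. On the left both molecules are neutral. On the right N7 bears a positive charge and Br6 stands alone as bromide. So N7-C5 forms and C5-Br6 breaks.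

Consider the geometry next. The forecaster argued that two neutral molecules turning into a cation and an anion would make for a late transition state. It expected much of the charge to have reached bromine there. It expected C5-Br6 to be clearly stretched beyond its usual length. It thought N7-C5 would be fairly advanced but clearly longer than a finished bond.

For the barrier, several effects would count. The second ring nitrogen should make N7 a somewhat weaker nucleophile, and the methyl group on C5 should add some hindrance. The large ring framework should help to spread the positive charge, and its methoxyphenyl group should help as well. Bromide should leave readily. The forecaster reasoned that joining two molecules into one would cost further free energy on top of the electronic barrier. The forecaster concluded with one figure for the barrier and one for each of the two lengths.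

Now we can open the calculation. A neural network potential named OrbMol v2 supplied the structures and energies. Gas-phase free energy (Grimme's treatment of low modes, 298 K, 1 atm) is meant, counted from the separate molecules, where nothing else is named.

Let us take the energy. This step has a barrier of 43.6 kcal/mol. The blind guess of 35.0 kcal/mol for the barrier was 8.6 kcal/mol too low. A single starting conformer underlies the barrier.

On to the bonds. The charges and the Wiberg bond orders are those of GFN2-xTB. The two changing bonds show N7-C5 with a bond order of 0.43 at the saddle and C5-Br6 with a bond order of 0.41.

Now the lengths, one bond at a time. For the bond that breaks, the optimised structures have a C5-Br6 distance of 1.96 Å at the reactant end, beside a C5-Br6 separation of 2.62 Å at the transition state. The guess of 2.52 Å for C5-Br6 was 0.10 Å too short. For the bond that forms, the computation finds an N7-C5 separation of 1.51 Å at the path's end, beside N7-C5 measuring 1.95 Å in the transition structure. The guess of 2.03 Å for N7-C5 proved 0.08 Å too long. The potential was built to copy ωB97M-V/def2-TZVPD.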